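`C[NH:4][CH2:2][N:3](N)[CH3:9]`

Two methyl groups and an amino group sit on the nitrogens next to the methylene carbon C2: `C[NH:4][CH2:2][N:3](N)[CH3:9]>>N[N:3]=[CH2:2].C[NH:4][CH3:9]`. The class of this step gathers steps that start from one molecule, drawn from a public data set and recomputed alike, in each of which, as here, a carbon-nitrogen bond forms, two carbon-nitrogen bonds break and a carbon-nitrogen single bond becomes a double bond. For the class it counts which bonds change and which of them share an atom, nothing else in the molecule; no member has more than 10 non-hydrogen atoms.

The reactant is a hydrazine, with three nitrogens in all and no formal charge on any atom. N3 is a tertiary nitrogen, bonded to C2, to the methyl carbon C9 and to the amino nitrogen. N4 is a secondary amine nitrogen, bonded to C2 and to the other methyl group, and it carries one hydrogen. C2 carries two hydrogens and stands between N3 and N4, joined to each by a single bond. One molecule goes in and two come out. The methyl carbon C9 changes partner: C9-N4 forms and C9-N3 breaks. C2-N4 breaks in the same step, which parts the molecule in two, and C2-N3 rises to a double bond. At the saddle point the reacting atoms C2, N3, C9 and N4 form a ring of four atoms. The products are formaldehyde hydrazone `[CH2:2]=[N:3]N`, in which C2 is a methylene end on N3, and dimethylamine `C[NH:4][CH3:9]`, in which N4 bears two methyl groups.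

Barriers from the minimum at the reactant end of the path, in electronic energy, in the gas phase, on geometries optimised at B3LYP-D3(BJ)/def2-SVP. Between B3LYP-D3(BJ)/def2-SVP and ωB97M-V/def2-TZVP this step's barrier moves by +4.5 kcal/mol: from 85.4 kcal/mol to 89.9 kcal/mol. Its class, 162 steps computed alike, has a median of +0.1 kcal/mol for that change, with eight of ten from -2.4 kcal/mol to +4.5 kcal/mol: this step lies at the upper edge of that span. Between B3LYP-D3(BJ)/def2-SVP and ωB97M-V/def2-TZVP the class's median move is small, +0.1 kcal/mol: on a next step of this class computed alike it is the allowance that counts: 4.4 kcal/mol around the barrier at B3LYP-D3(BJ)/def2-SVP with the median added, as in eight of ten or more of these steps. This step's own barriers, 85.4 kcal/mol at B3LYP-D3(BJ)/def2-SVP and 89.9 kcal/mol at ωB97M-V/def2-TZVP, differ by 4.5 kcal/mol; the sum with the median, 85.5 kcal/mol, is 4.4 kcal/mol off, within the allowance. This step is one of the 162 steps counted.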